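The step is drawn as `CC(C)(OC(F)(F)F)[CH:2]=[O+:8][BH3-:9]>>CC(C)(OC(F)(F)F)[CH2:2][O:8][BH2:9]`. The step drawn here, read from left to right, is a hydride shift from boron to carbon in the Lewis adduct of a borane and a carbonyl compound. In the reactant, C2 bears one hydrogen and is joined to a neighbouring carbon that carries two methyl groups and a trifluoromethoxy group. That neighbouring carbon has no hydrogen of its own, and its oxygen links it to the trifluoromethyl group. C2 is joined to O8 by a double bond, which marks C2 as the carbonyl carbon of an aldehyde. O8 bears a formal positive charge and is also bonded to B9. B9 bears a formal negative charge and three hydrogens, one of which is H9. The product is an alkoxyborane with no formal charges. In it, C2 is a methylene carbon, with the former H9 as its second hydrogen. O8 is an alkoxy oxygen with two single bonds, one to C2 and one to B9. B9 carries two hydrogens and has three neighbours in all. The new bond on the product side is H9-C2, and the bond that is gone is B9-H9. C2-O8 drops to a single bond. Only the level of the energy changes: the geometries are those of B3LYP-D3(BJ)/def2-SVP; each reaction energy is taken between the reactant and the product, each at its lowest located minimum; electronic energies in the gas phase are used throughout. From B3LYP-D3(BJ)/def2-SVP to B3LYP-D3(BJ)/def2-TZVP this step's reaction energy goes from -41.0 kcal/mol to -40.0 kcal/mol; that is a shift of +1.0 kcal/mol. Over 253 counted steps of this class, the median shift is +1.1 kcal/mol and eight of ten fall between +0.3 kcal/mol and +1.5 kcal/mol; this step, one of those counted, lies inside that span. For a further step in this class, its reaction energy at B3LYP-D3(BJ)/def2-SVP plus 1.1 kcal/mol stands for the one at B3LYP-D3(BJ)/def2-TZVP, give or take 0.8 kcal/mol, that span's farthest reach from its median; such a margin covers the move from one level to the other and says nothing of the error left at the second. For this step the rule yields -41.0 kcal/mol plus 1.1 kcal/mol, that is -39.9 kcal/mol; at B3LYP-D3(BJ)/def2-TZVP the calculation gives -40.0 kcal/mol; the difference, 0.1 kcal/mol, is inside the margin.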